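The reactant end of the path holds two molecules, each with every bond as drawn: the nitrile sulfide `N#CCC#[N+][S-]` and the alkene `C=C(SC)C(=O)OC`. With the reacting atoms labelled, the step reads `N#CC[C:8]#[N+:5][S-:4].COC(=O)[C:6](SC)=[CH2:2]>>COC(=O)[C@:6]1(SC)[S:4][N:5]=[C:8](CC#N)[CH2:2]1`. The step drawn here, read from left to right, is a 1,3-dipolar cycloaddition of a nitrile sulfide to an alkene.

In the nitrile sulfide, C8 is triple-bonded to N5, and N5 is bonded to the terminal atom S4. The drawing places a formal positive charge on N5 and a formal negative charge on S4, while C8 carries a cyanomethyl group. In the alkene, the double bond C2-C6 joins a methylene end, C2, to C6, which bears the ester group and a methylthio group.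

Comparing the two sides of the reaction identifies the changes. Two bonds form, C8-C2 and S4-C6. C2-C6 drops to a single bond. C8-N5 is drawn as a triple bond on the left and as a double bond on the right. The product contains a five-membered ring. Its members, in order, are C6, S4, N5, C8 and C2. C6 ends up bonded to two sulfur atoms, S4 and the sulfur of the methylthio group. Neither the cyano group nor the ester group appears among the bonds that change.

The structures leave three questions open. Where along the path does the transition state lie? How high is the barrier? Do the two new bonds change together or one after the other?

Answering them takes energies and bond orders. What follows is electronic energy at B3LYP-D3(BJ)/def2-SVP in the gas phase wherever nothing else is named, with each barrier counted from the complex of the two partners. Charges are IAO charges and bond orders are Wiberg bond orders in the IAO basis.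

The atoms to watch are the two pairs that become bonded, C8 with C2 and S4 with C6. 18% into the stretch of the path in which the bonds change, the electronic energy at B3LYP-D3(BJ)/def2-SVP in the gas phase stands at 6.5 kcal/mol above the complex of the two partners; C8-C2 is 2.24 Å long (bond order 0.25), S4-C6 is 3.22 Å long (0.11). On the position of the saddle point, the transition state comes at 18% of the stretch of the path in which the bonds change. Judged by how far the bond changes have come, the transition state is early. The height of the saddle point comes out as a barrier in electronic energy above the complex of the two partners at B3LYP-D3(BJ)/def2-SVP in the gas phase that comes to 6.5 kcal/mol. Beside it stands a barrier in electronic energy above the complex of the two partners at ωB97M-V/def2-TZVP//B3LYP-D3(BJ)/def2-SVP in the gas phase that comes to 10.2 kcal/mol.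

The next place to look is the same two pairs of atoms, once the path has passed the saddle point and the ring is closing at S4 and C6. 76% into the stretch of the path in which the bonds change, the electronic energy at B3LYP-D3(BJ)/def2-SVP in the gas phase stands at 21.0 kcal/mol below the complex of the two partners; C8-C2 is 1.54 Å long (bond order 0.95), S4-C6 is 2.47 Å long (0.57). The point at 76% of that stretch is not the path's end: its energy stands 16.9 kcal/mol above the minimum at the product end of the path. The step has a reaction energy in electronic energy between the minima at the two ends of the path at B3LYP-D3(BJ)/def2-SVP in the gas phase that comes to -37.9 kcal/mol.

How are the two new bonds timed along the path? Along the path the bonds change in one stage. Each bond can then be placed on the path by the middle of its own change. C8-C2 reaches half of its change at 28% of the stretch of the path in which the bonds change, and S4-C6 reaches half of its change at 62% of that stretch. Along the path C8-C2 changes before S4-C6. For steps of this kind the more reliable ωB97M-V/def2-TZVP puts the reaction energy about 10 kcal/mol lower than B3LYP-D3(BJ)/def2-SVP does, which would make it about -48 kcal/mol for this step.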